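The problem as set: `O[CH2:9][C@@H:7]1[O:8]C[CH2:1]1>>O[CH2:9][CH2:1]C[O+:8]=[CH-:7]`. How high is the barrier of this step, and where does the saddle point sit between the two sides? The convention comes with it: unless something else is named, an energy here is an electronic energy at ωB97X-D3/def2-TZVP in the gas phase, and a barrier is counted from the reactant as the data set optimised it. The energies at ωB97X-D3/def2-TZVP are those of the data set of Grambow, Pattanaik and Green; the set checked that the motion of the imaginary mode fits the bonds that change and reports no path followed down from the saddle point; bond orders, charges and any energy named at B3LYP-D3(BJ)/def2-SVP are ours, on the data set's geometries.

I read the structures. The reactant is `O[CH2:9][C@H:7]1[CH2:1]C[O:8]1`, a four-membered ring with one oxygen. C7 is a ring carbon. It holds O8, C1 and the hydroxymethyl carbon C9. The product is `[CH-:7]=[O+:8]C[CH2:1][CH2:9]O`, an open chain. There C7 keeps only O8 among these neighbours, and it is drawn with a negative formal charge next to a positive oxygen.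

Which bonds? C9-C7 breaks. C7-C1 breaks, and the ring is gone. C9-C1 forms. I commit to that: C9 changes its partner from C7 to C1. The three reacting atoms C9, C7 and C1 make a ring of three atoms at the transition state.

Now the height, from the structures alone. The forecaster reasoned that a neutral ether gives a charge-separated product with no assisting group. It reasoned that opening the small ring would help somewhat, but that the transition state should still lie very high.

For the climb the calculation gives a barrier of 126.1 kcal/mol in electronic energy at ωB97X-D3/def2-TZVP in the gas phase (above the reactant as the data set optimised it). On the height: the blind forecast of 85.0 kcal/mol for the barrier in electronic energy at ωB97X-D3/def2-TZVP in the gas phase (above the reactant as the data set optimised it) came out 41.1 kcal/mol too low.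

What does the other side look like in energy? The calculation gives a reaction energy of 53.4 kcal/mol in electronic energy at ωB97X-D3/def2-TZVP in the gas phase (between the two sides as the data set optimised them). For the way back it gives a reverse barrier of 72.7 kcal/mol in electronic energy at ωB97X-D3/def2-TZVP in the gas phase (above the product as the data set optimised it).

Next the geometry of the triangle. The forecaster pictured C9 bridging its old and its new partner. It expected the bond to the old partner to be stretched to a length typical of a migrating carbon. The forecaster thought the ring bond should be stretched further, since no new bond would form between the same two atoms.

For reference, the calculation has C9-C7 at 1.51 Å in the reactant as the data set optimised it and C7-C1 at 1.53 Å. The saddle point shows C9-C1 at 1.94 Å and C9-C7 at 1.83 Å and C7-C1 at 2.07 Å at the transition state. On the migrating bond: the forecast of 2.05 Å for C9-C7 came out 0.22 Å too long. On the ring bond: the forecast of 2.15 Å for C7-C1 came out 0.08 Å too long, which counts as a hit.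

How far has each bond come? I need bond orders for that, and a word on what they are: the charges are IAO charges and the bond orders are of Wiberg's kind, in the IAO basis, at B3LYP-D3(BJ)/def2-SVP on the data set's geometries. On the new bond and the old bond of C9: C9-C1 has made 46% of its change in bond order at the transition state, and C9-C7 has made 45% of its change in bond order. For the ring bond, C7-C1 has made 54% of its change in bond order. The calculation also finds a C7-O8 bond order of 1.07. Over the three bonds, the three forming and breaking bonds have made 49% of their change in bond order on average. That answers the second question: the saddle point is central.

In short: a barrier of 126.1 kcal/mol in electronic energy at ωB97X-D3/def2-TZVP in the gas phase (above the reactant as the data set optimised it); a central transition state.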